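The question is which bonds change in the step `C1CCC([C:5]([S:9][CH2:7][CH:1]=[CH2:4])=[CH2:6])C1>>C1CCC([C:5](=[S:9])[CH2:6][CH2:4][CH:1]=[CH2:7])C1` and how high its barrier is.

The sulfur atom S9 carries two carbon groups. On one side stands C5, which bears the cyclopentyl group and is double-bonded to the terminal methylene C6, so this side is a substituted vinyl group. On the other side stands the methylene C7, joined to C1, and C1 is double-bonded to the terminal methylene C4, so this side is an allyl group. The starting material is therefore an allyl vinyl sulfide. Read from one end, the atoms run C6, C5, S9, C7, C1, C4: a chain of six atoms with a double bond at each end and sulfur inside it. The cyclopentyl group hangs on C5 and has no bond on the list of changes; its five-membered ring stays intact.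

The product `[CH2:7]=[CH:1][CH2:4][CH2:6][C:5](=[S:9])C1CCCC1` tells what must happen to this chain. Its two ends are now joined, so C6-C4 forms. Sulfur has lost its link to the allyl carbon, so S9-C7 breaks. With that break, the sulfur stays on C5 alone, and C5-S9 rises to a double bond. C6-C5 drops to a single bond. At the other end of the allyl unit, C7-C1 rises to a double bond and C1-C4 drops to a single bond. Each of the five links of the chain thus changes, the closing link is new, and no hydrogen moves from its carbon. One bond forms and one breaks. What comes out is a thioketone: C5 bears the cyclopentyl group and the sulfur, and from C5 a carbon chain runs through C6 and C4 to C1, ending in the terminal methylene C7. At the saddle point, the reacting atoms S9, C5, C6, C4, C1 and C7 form a ring of six atoms in a boat shape.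

No structure was relaxed in a solvent: each number there rests on single points at the gas-phase geometries and is set against the gas phase; energies are electronic, at B3LYP-D3(BJ)/def2-SVP, the barrier counted from the minimum at the reactant end of the path; 0.5 kcal/mol or less counts as about the same. For this rearrangement the calculation gives a barrier of 22.8 kcal/mol in the gas phase. Acetonitrile lowers the barrier by 0.5 kcal/mol in the conductor-like model and lowers it by 0.6 kcal/mol in SMD: the first counts as about the same as in the gas phase. Toluene lowers the barrier by 0.1 kcal/mol in the conductor-like model and lowers it by 0.6 kcal/mol in SMD: the first counts as about the same as in the gas phase. Between the two solvents in the conductor-like model the barrier differs by 0.4 kcal/mol, which counts as about the same. The charges are IAO charges. The labelled atoms are the six chain atoms as drawn, S9, C5, C6, C4, C1 and C7, and at them C6-C4 forms, S9-C7 breaks, C5-S9 rises to a double bond, C7-C1 rises to a double bond, C6-C5 drops to a single bond and C1-C4 drops to a single bond. The labelled atoms bear 0.20 e less charge, whatever its sign, at the transition state than at the reactant end of the path. In every 100 steps computed alike whose labelled atoms bear over 0.10 e less charge, signs aside, at the transition state, acetonitrile in the conductor-like model lowers the barrier in 31, raises it in 31 and leaves it about the same in 38: this step belongs to the 38 with about the same barrier; in SMD acetonitrile lowers this step's barrier. With the geometries unchanged, a better level, ωB97M-V/def2-TZVP, gives this step a gas-phase barrier of 31.2 kcal/mol.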